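Take the reacting atoms as you find them drawn in `Fc1ccccc1[C:6]1=[CH:11][CH2:8][CH:4]=[CH:5][CH2:3]1>>Fc1ccccc1-[c:6]1[cH:11][cH:8][cH:4][cH:5][cH:3]1.[H][H]`. As drawn, from left to right, this step is a loss of dihydrogen from a cyclohexa-1,4-diene to an arene. What sits on the reacting carbons? C3 and C8 are the two methylene carbons of the ring, each bearing two hydrogens, with H3 on C3 and H8 on C8. Beside C3 stands C6, the ring carbon that carries an ortho-fluorophenyl group, and on its other side stands C5, which bears one hydrogen. Beside C8 stand C11 and C4, each bearing one hydrogen. How are C3 and C8 placed in the six-membered ring? Two ring atoms lie between them along either path. What do you find on the product side? There are two molecules: dihydrogen and a fluorobiphenyl, in which C6 belongs to a benzene ring joined by a single bond to the fluorophenyl ring. Which bonds are gone? C3-H3 breaks, and H8-C8 breaks. Which bond is new? H8-H3 forms. And within the ring? C8-C11, C8-C4, C6-C3 and C3-C5, drawn single in the reactant, gain double-bond character, while C11-C6 and C5-C4, drawn double there, become bonds of the benzene ring. All energies are electronic energies in the gas phase; both levels are run on one set of geometries, from B3LYP-D3(BJ)/def2-SVP; each reaction energy is taken between the separate, relaxed molecules of the two sides. This step's reaction energy is -1.6 kcal/mol at B3LYP-D3(BJ)/def2-SVP and 1.2 kcal/mol at ωB97M-V/def2-TZVP: a shift of +2.8 kcal/mol; the two levels give the reaction energy opposite signs. In this class, with 117 steps counted, the median shift is +2.7 kcal/mol and eight of ten fall between +2.3 kcal/mol and +3.5 kcal/mol; among those counted, this step lies inside that span. For a further step in this class, its reaction energy at B3LYP-D3(BJ)/def2-SVP plus 2.7 kcal/mol stands for the one at ωB97M-V/def2-TZVP, give or take 0.8 kcal/mol, as far as that span reaches from the median; that margin is on the change of level alone. This step by the rule: -1.6 kcal/mol plus 2.7 kcal/mol comes to 1.1 kcal/mol; at ωB97M-V/def2-TZVP the calculation gives 1.2 kcal/mol, 0.1 kcal/mol away, inside the margin.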